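The forecaster thought of a migrating group on first seeing `COC[C:2]1=[CH:1][CH:3]=[CH:9][C@:8]1(C)[CH:7]=O>>COC[C:2]1=[C:8](C)[C@@H:9]([CH:7]=O)[CH:3]=[CH:1]1`. I read the drawing slowly, atom by atom. The ring has five carbons. Walking round it, I meet C8, C2, C1, C3 and C9, and C9 closes back onto C8. On the left, C8 carries a methyl group and the aldehyde carbon C7. C2 carries the methoxymethyl group. C2 and C1 share a double bond, and so do C3 and C9. On the right, C7 sits on C9, with its oxygen and its hydrogen still in place. The methyl group stays on C8 and the methoxymethyl group stays on C2.

So I write down the drawn changes. C7-C8 breaks. C7-C9 forms. C8-C2 rises to a double bond. C1-C2 drops to a single bond. C3-C1 rises to a double bond. C9-C3 drops to a single bond. No hydrogen moves in the drawing. C9 has one hydrogen on both sides, and C8 has none on either side.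

As drawn, from left to right, this step is a [1,5]-sigmatropic shift of an acyl group around a cyclopentadiene ring.

Now the forecaster's reasoning, in brief. To the forecaster a formyl group was an unusually good migrator. The forecaster pictured C7 bridging C8 and C9 at the transition state. The empty carbon-oxygen antibonding orbital should accept electron density from the ring pi system. The forecaster expected that help to bring the barrier well below the need of a saturated carbon migrator. It also expected a barrier a little below that of a simple hydrogen shift. The methyl group on C8 was thought to help. The methoxymethyl group on C2 was thought to be nearly a spectator. The forecaster guessed one figure for the barrier and one stretched length for each of C7-C8 and C7-C9. The bridged picture should give two nearly equal bonds and a central transition state.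

That is the forecast, and I leave it there. I turn to the calculation and take one item at a time. I begin with the saddle point itself, which has a single imaginary frequency of 467i cm-1. I note the shape of the route as well: the path runs in one stage.

Next the breaking bond. The optimised reactant has a C7-C8 distance of 1.55 Å at the reactant end of the path. At the saddle point I find a C7-C8 distance of 1.86 Å at the transition state. The forecast of 2.05 Å for C7-C8 was 0.19 Å too long.

Now the bond on the other side of C7. The optimised product has a C7-C9 distance of 1.53 Å at the product end of the path. Back at the saddle point comes a C7-C9 distance of 1.85 Å at the transition state. The forecast of 2.15 Å for C7-C9 was 0.30 Å too long.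

Geometry is settled, so I move to energies, and I fix the convention before any of them. Unless something else is named, an energy here is an electronic energy at ωB97M-V/def2-TZVP on geometries from B3LYP-D3(BJ)/def2-SVP in the gas phase and a barrier is counted from the minimum at the reactant end of the path. The two ends of the path differ by a 0.7 kcal/mol reaction energy at ωB97M-V/def2-TZVP//B3LYP-D3(BJ)/def2-SVP in the gas phase, in electronic energy, between the minima at the two ends of the path.

How high is the climb between them? I want several levels side by side: the barrier in electronic energy above the minimum at the reactant end of the path in the gas phase, always with the saddle point and the minima on both sides as optimised at B3LYP-D3(BJ)/def2-SVP, comes to 14.7 kcal/mol at B3LYP-D3(BJ)/def2-SVP, 14.5 kcal/mol at B3LYP-D3(BJ)/6-31G(d), 14.7 kcal/mol at B3LYP-D3(BJ)/def2-TZVP, 14.2 kcal/mol at M06-2X/6-311+G(d,p) and 15.6 kcal/mol at ωB97M-V/def2-TZVP. The blind forecast of 22.0 kcal/mol for the barrier in electronic energy above the minimum at the reactant end of the path at ωB97M-V/def2-TZVP//B3LYP-D3(BJ)/def2-SVP in the gas phase was 6.4 kcal/mol too high.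

The last question is the character of the saddle point, and for that I need bond orders. The bond orders are of Wiberg's kind, in the IAO basis and the charges are IAO charges, at B3LYP-D3(BJ)/def2-SVP. The two bonds at C7 come out with a bond order of 0.46 for C7-C9 at the transition state and a bond order of 0.45 for C7-C8. Round the ring I read a bond order of 1.26 for C8-C2 and a bond order of 1.41 for C1-C2. The other pair has a bond order of 1.44 for C3-C1 and a bond order of 1.31 for C9-C3.

I follow the two main bonds along the path: along the path C7-C8 and C7-C9 change together. In numbers, C7-C9 stands at 47% of its change in bond order at the transition state, and C7-C8 stands at 53% of its change in bond order. Averaging them, the two forming and breaking bonds have made 50% of their change in bond order on average. The calculation also puts a synchronicity of 0.95 at the transition state on the pair.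

Where on the path does the saddle point stand? The blind forecast that the transition state would be central holds: this is a central transition state.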